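The labels to watch in `C[C:8]1=[CH:10][CH:3]=[C:6](c2ccco2)[CH2:5][CH2:9]1.[CH2:4]=[CH2:13]>>C[c:8]1[cH:10][cH:3][c:6](-c2ccco2)[cH:5][cH:9]1.[CH3:4][CH3:13]` are H5-C4 and H9-C13, the two bonds to be made, and H5-C5 and C9-H9, the two bonds to be broken. The step drawn here, read from left to right, is a transfer of two hydrogens from a dihydroarene to an alkene, drawn as one step. The dihydroarene is `C[C:8]1=[CH:10][CH:3]=[C:6](c2ccco2)[CH2:5][CH2:9]1`, a six-membered carbon ring with two double bonds, C8-C10 and C3-C6, joined by the single bond C10-C3. C8 carries a methyl group, and C6 carries a furan ring through the furan carbon next to its oxygen. C5 and C9 are the two saturated ring carbons, bonded to each other, with C5 attached to C6 and C9 attached to C8. Each of them bears two hydrogens. The alkene is `[CH2:4]=[CH2:13]`, ethene, in which C4 and C13 are plain methylene ends. H5 passes from C5 to C4, and H9 passes from C9 to C13. C4-C13 drops to a single bond, giving `[CH3:4][CH3:13]`, ethane, in which C4 and C13 each now bear three hydrogens. The new ring in `C[c:8]1[cH:10][cH:3][c:6](-c2ccco2)[cH:5][cH:9]1` is a benzene ring: C5 and C9 each now bear one hydrogen, and C5-C9, C5-C6, C9-C8 and C10-C3 gain double-bond character. The two barriers are taken from the separated molecules; one level serves throughout, B3LYP-D3(BJ)/def2-SVP, for geometries and harmonic frequencies too; free energies are for ideal gases at 1 atm each, 298.15 K; in this class two molecules meet at the saddle point. A free energy of activation holds more than the electronic barrier: the changes in zero-point energy and thermal enthalpy, and the entropy change times minus the temperature. This step has an electronic barrier of 23.2 kcal/mol; in free energy it stands at 31.6 kcal/mol: a correction of +8.4 kcal/mol. +11.8 kcal/mol is the entropy term by itself: where two molecules moved and turned freely, one unit does so at the saddle point, and the rest has become vibration. Four in five corrections among 50 counted steps of this class fall between +8.4 kcal/mol and +9.8 kcal/mol; the median is +8.7 kcal/mol; the step told here lies at the lower end of that range. An estimate for a further step of the class: its electronic barrier and 8.7 kcal/mol on top, give or take 1.1 kcal/mol; at least four counted steps in five bear that out. Tried on this step: 23.2 kcal/mol and 8.7 kcal/mol add up to 31.9 kcal/mol; the calculation gives 31.6 kcal/mol: 0.3 kcal/mol off, inside the margin. This step's electronic barrier is better taken from ωB97M-V/def2-TZVP, which on the same geometries gives 33.8 kcal/mol.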